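In `O=[C:4]=[CH:6]Br.C1COC(C[CH:3]=[O:8])O1>>O=[C:4]1[C@@H:6](Br)[C@H:3](CC2OCCO2)[O:8]1`, a bromine atom and one hydrogen sit on C6, and its neighbour C4 carries the ketene oxygen, while C3 on the other partner carries one hydrogen and a methylene group that leads on to a dioxolane ring. The step drawn here, read from left to right, is a [2+2] cycloaddition of a ketene with a carbonyl compound to a beta-lactone.

The ketene, `O=[C:4]=[CH:6]Br`, is a run of two double bonds with C4 in the middle: one bond goes to C6, the other to an oxygen that has no label. C4 bears no hydrogen and no other group. The aldehyde, `[O:8]=[CH:3]CC1OCCO1`, has C3 double-bonded to O8. One methylene group links C3 to the acetal carbon, which bears two ring oxygens and one hydrogen. The ring around that carbon has five atoms, three carbons and two oxygens. Neither molecule carries a formal charge. The dioxolane ring is the same on both sides of the arrow, and so is the methylene group that carries it.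

Two bonds form in this step. C6-C3 forms, joining the bromine-bearing carbon of the ketene to the aldehyde carbon. C4-O8 forms, joining the middle carbon of the ketene to the aldehyde oxygen. Two further bonds change order: C6-C4 drops to a single bond, and C3-O8 drops to a single bond.

What is new in `O=[C:4]1[O:8][C@@H:3](CC2OCCO2)[C@@H:6]1Br` is a four-membered ring made of C4, C6, C3 and O8. In it, C6 bears bromine and hydrogen, C3 bears hydrogen and the methylene arm to the dioxolane ring, and C4 keeps its doubly bonded oxygen. C6 and C3 are both drawn as stereocentres.

Gas phase, electronic energies, barriers from the separated molecules; the geometries come from B3LYP-D3(BJ)/def2-SVP. At M06-2X/def2-TZVP this step's barrier is 16.6 kcal/mol, at ωB97M-V/def2-TZVP 15.8 kcal/mol: a move by -0.8 kcal/mol. The class's own record, 357 steps computed alike: a median move of -0.9 kcal/mol, eight of ten from -1.3 kcal/mol to 0.0 kcal/mol: this step lies inside that span. Add the class's median to a barrier at M06-2X/def2-TZVP: in eight of ten or more of these steps the sum lay within 0.9 kcal/mol of the barrier at ωB97M-V/def2-TZVP; on a next step of the class allow for as much. Held against this step: the sum, 15.7 kcal/mol, lies 0.1 kcal/mol from the barrier at ωB97M-V/def2-TZVP, 15.8 kcal/mol: inside the allowance.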